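We put the reaction on the board as drawn: `O=[C:9](O)[CH2:7][C:5]#[CH:8]>>O=[C:9](O)[CH:8]=[C:5]=[CH2:7]`. Which has come furthest at the transition state: the old bond between the carboxyl carbon and the methylene carbon, or the new bond between the carboxyl carbon and the terminal alkyne carbon?

On the left we have a carboxylic acid whose carboxyl group hangs on a methylene carbon next to a terminal alkyne; on the right the same carboxyl group hangs on the end of an allene. C9-C8 forms and C7-C9 breaks, and the reacting atoms close a ring of four atoms at the transition state.

Bond by bond, the Wiberg order (IAO basis, at B3LYP-D3(BJ)/def2-SVP) at the reactant end of the path, then at the transition state, then at the product end: C9-C8 0.03, 0.27, 0.99; C7-C9 0.93, 0.28, 0.03; C7-C5 1.07, 1.34, 1.97; C5-C8 2.85, 2.18, 1.88.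

C7-C9 is the bond that holds the carboxyl carbon to the methylene carbon, C9-C8 the one that ties it to the former alkyne terminus, and the calculation finds that at the transition state C7-C9, which breaks, has gone through 72% of its change in bond order, the most among the bonds that form or break, and C9-C8, which forms, through 26%, the least. A synchronicity of 1 would mean that the bonds that form or break (C9-C8 and C7-C9) have all gone through the same share of their change in bond order at the transition state; it is 0.53, and the bonds that only change their order are not counted in it.

Atom by atom, the IAO charge, at B3LYP-D3(BJ)/def2-SVP, in e at the reactant end of the path, the transition state, the product end: C9 0.53, 0.61, 0.52; C7 -0.33, -0.41, -0.32; C5 -0.04, 0.03, 0.04; C8 -0.22, -0.34, -0.24.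

C8 is the terminal alkyne carbon, the one with a single hydrogen, to which the carboxyl group migrates; on the way to the transition state C8 has become more negative by 0.12 e: the largest such shift among the labelled atoms. Summed without regard to sign, the charge on the labelled atoms is larger at the transition state than at either end of the path. Added up over the changing bonds that end at one atom, the Wiberg orders at the reactant end of the path, at the transition state and at the product end come to: C8 (C9-C8 and C5-C8): 2.88, 2.45, 2.87, lowest at the transition state.

For the passage of the carboxyl group across the three-carbon chain we get from the computation a barrier of 80.7 kcal/mol in electronic energy above the minimum at the reactant end of the path at ωB97M-V/def2-TZVP//B3LYP-D3(BJ)/def2-SVP in the gas phase.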